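`COC(=O)[C:7]#[N+:4][N-:9]C.C[C:6]#[C:3]C(F)F`

Five atoms make up the ring in which the bonds change: C7, N4, N9, C6 and C3. Read the labels before believing anything about them. Drawn out, the step is `COC(=O)[C:7]#[N+:4][N-:9]C.C[C:6]#[C:3]C(F)F>>COC(=O)[c:7]1[n:4][n:9](C)[c:6](C)[c:3]1C(F)F`. As drawn, from left to right, this step is a 1,3-dipolar cycloaddition of a nitrile imine to an alkyne.

Check the drawing atom by atom. In the first molecule, `COC(=O)[C:7]#[N+:4][N-:9]C`, C7 carries the ester group and stands in a triple bond to N4, and N4 bears the formal plus charge. N9 is bonded to N4, carries a methyl group and bears the formal minus charge. In the second molecule, `C[C:6]#[C:3]C(F)F`, C3-C6 is the triple bond; C6 carries a methyl group and C3 a difluoromethyl group. Two bonds form, C7-C3 and N9-C6. Read round the new ring on the right: C7 is bonded to N4, N4 to N9, N9 to C6, C6 to C3, and C3 back to C7. Every group stays on its atom, N4 carries no group at all, and no formal charge is left anywhere in `COC(=O)[c:7]1[n:4][n:9](C)[c:6](C)[c:3]1C(F)F`. The drawing commits to one pairing of atoms, C3 with C7 and C6 with N9. It says nothing about energy, and nothing about how the distances between those atoms run, so the rest has to come from the calculation.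

Here the level is B3LYP-D3(BJ)/def2-SVP in the gas phase, energies are told in electronic energy and a barrier is measured from the complex of the two partners, save where something else is named. By bond order is meant the Wiberg bond order in the IAO basis.

How far apart do C7 and C3 stand, and N9 and C6, at a point near the reactant end? Once 3% of the stretch of the path in which the bonds change lies behind, the electronic energy at B3LYP-D3(BJ)/def2-SVP in the gas phase has come to 10.9 kcal/mol above the complex of the two partners; C7-C3 measures 2.56 Å (bond order 0.08), N9-C6 measures 2.66 Å (0.07).

Where does the transition state lie? 20% of the stretch of the path in which the bonds change lies before the transition state.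

Is that early or late, once it is judged by something other than the place on the path? Early or late is judged here by the bond orders: on average the two forming bonds have come 15% of their way at the transition state (early under 40%, late over 60%), which makes it early; the place on the way, in per cent of the stretch, is a second measure.

How high is the transition state, and what happens to the figure at a second level? The calculation gives a barrier of 12.9 kcal/mol at B3LYP-D3(BJ)/def2-SVP in the gas phase, in electronic energy, above the complex of the two partners. Beside it stands a barrier of 13.5 kcal/mol at ωB97M-V/def2-TZVP//B3LYP-D3(BJ)/def2-SVP in the gas phase, in electronic energy, above the complex of the two partners.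

A sceptic also wants to know how the change is divided up along the path. Along the path the bonds change in one stage.

And further on, what do C7-C3 and N9-C6 measure? Once 99% of the stretch of the path in which the bonds change lies behind, the electronic energy at B3LYP-D3(BJ)/def2-SVP in the gas phase has come to 77.3 kcal/mol below the complex of the two partners; C7-C3 measures 1.47 Å (bond order 1.21), N9-C6 measures 1.45 Å (1.17).

The point at 99% of that stretch is not the path's end: its energy stands 29.3 kcal/mol above the minimum at the product end of the path. The step as a whole has a -106.6 kcal/mol reaction energy at B3LYP-D3(BJ)/def2-SVP in the gas phase, in electronic energy, between the minima at the two ends of the path.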